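Bonds first, and I read them off `C[C:1](=[O:5])[C-:8](C)[N+:7]#[C:9]c1ccccc1F>>C[c:1]1[o:5][c:9](-c2ccccc2F)[n:7][c:8]1C`. One bond forms: C9-O5. It joins the carbonyl oxygen O5 to C9, the carbon that carries the fluorinated benzene ring. Nothing is drawn as breaking. The drawing changes around the new bond as well. C1-O5 drops to a single bond. C8-C1 rises to a double bond. C9-N7 is drawn triple on the left and sits inside the new ring on the right. The chain O5, C1, C8, N7, C9 closes on itself. The product has a five-membered ring.

The step drawn here, read from left to right, is a ring closure of a C-acyl nitrile ylide to an oxazole.

Now I want the height of the saddle point on this path. How high is it? And how many numbers can carry the name "the barrier"? I settle the convention before I answer: energies are given in electronic energy at ωB97M-V/def2-TZVP//B3LYP-D3(BJ)/def2-SVP in the gas phase and a barrier is counted from the reactant at its lowest located minimum, unless something else is named. My starting value is a barrier of 4.3 kcal/mol above the reactant at its lowest located minimum, in electronic energy at ωB97M-V/def2-TZVP//B3LYP-D3(BJ)/def2-SVP in the gas phase. That is one saddle point seen one way. I keep the structures and move through the kinds of energy, one at a time.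

Zero-point energy comes next, and I write down a barrier of 3.8 kcal/mol above the reactant at its lowest located minimum, in electronic energy with zero-point energy at ωB97M-V/def2-TZVP//B3LYP-D3(BJ)/def2-SVP in the gas phase. As for the shift, going from electronic energy to electronic energy with zero-point energy at B3LYP-D3(BJ)/def2-SVP in the gas phase moves the barrier, counted from the reactant at its lowest located minimum, by 0.5 kcal/mol: the two values count as about the same. Enthalpy is the next kind, and there I note a barrier of 3.5 kcal/mol above the reactant at its lowest located minimum, in enthalpy at ωB97M-V/def2-TZVP//B3LYP-D3(BJ)/def2-SVP in the gas phase. I check the shift here too: going from electronic energy to enthalpy at B3LYP-D3(BJ)/def2-SVP in the gas phase moves the barrier, counted from the reactant at its lowest located minimum, by 0.8 kcal/mol: the two values count as about the same. Harmonic free energy gives me a barrier of 4.1 kcal/mol above the reactant at its lowest located minimum, in free energy (harmonic, 1 atm) at ωB97M-V/def2-TZVP//B3LYP-D3(BJ)/def2-SVP in the gas phase. For the shift I have this: going from electronic energy to free energy (harmonic, 1 atm) at B3LYP-D3(BJ)/def2-SVP in the gas phase moves the barrier, counted from the reactant at its lowest located minimum, by 0.2 kcal/mol: the two values count as about the same.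

The low modes are the next thing to treat. After Grimme, each vibration's entropy lies between that of a harmonic oscillator and that of a free rotor, and the softer the vibration, the closer to the rotor, while zero-point energy and enthalpy stay harmonic. With that treatment I have a barrier of 4.0 kcal/mol above the reactant at its lowest located minimum, in free energy (low modes after Grimme, 1 atm) at ωB97M-V/def2-TZVP//B3LYP-D3(BJ)/def2-SVP in the gas phase. I note its shift as well: going from electronic energy to free energy (low modes after Grimme, 1 atm) at B3LYP-D3(BJ)/def2-SVP in the gas phase moves the barrier, counted from the reactant at its lowest located minimum, by 0.3 kcal/mol: the two values count as about the same.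

The standard state is the last choice in this series. The harmonic treatment then gives a barrier of 4.1 kcal/mol above the reactant at its lowest located minimum, in free energy (harmonic, 1 M) at ωB97M-V/def2-TZVP//B3LYP-D3(BJ)/def2-SVP in the gas phase. The treatment after Grimme gives a barrier of 4.0 kcal/mol above the reactant at its lowest located minimum, in free energy (low modes after Grimme, 1 M) at ωB97M-V/def2-TZVP//B3LYP-D3(BJ)/def2-SVP in the gas phase.

Next I hold the geometries still and change the method. Level after level on the same structures (the saddle point and the minima on both sides, from B3LYP-D3(BJ)/def2-SVP), the barrier in electronic energy above the reactant at its lowest located minimum in the gas phase reads 3.6 kcal/mol at B3LYP-D3(BJ)/def2-SVP, 4.3 kcal/mol at B3LYP-D3(BJ)/6-31G(d), 3.9 kcal/mol at B3LYP-D3(BJ)/def2-TZVP, 3.1 kcal/mol at PBE0-D3(BJ)/def2-SVP and 4.3 kcal/mol at ωB97M-V/def2-TZVP. I take the comparisons one by one. To begin with, with B3LYP-D3(BJ)/def2-SVP as the reference, B3LYP-D3(BJ)/6-31G(d)//B3LYP-D3(BJ)/def2-SVP moves the barrier, counted from the reactant at its lowest located minimum, by no more than 0.7 kcal/mol, in electronic energy in the gas phase: the two values count as about the same. Then, with B3LYP-D3(BJ)/def2-SVP as the reference, B3LYP-D3(BJ)/def2-TZVP//B3LYP-D3(BJ)/def2-SVP moves the barrier, counted from the reactant at its lowest located minimum, by no more than 0.3 kcal/mol, in electronic energy in the gas phase: the two values count as about the same. And for the third, with B3LYP-D3(BJ)/def2-SVP as the reference, PBE0-D3(BJ)/def2-SVP//B3LYP-D3(BJ)/def2-SVP moves the barrier, counted from the reactant at its lowest located minimum, by no more than 0.5 kcal/mol, in electronic energy in the gas phase: the two values count as about the same.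

Where does the step lead? The ring closure has a reaction energy that comes to -50.6 kcal/mol between the minima at the two ends of the path, in electronic energy at ωB97M-V/def2-TZVP//B3LYP-D3(BJ)/def2-SVP in the gas phase. It also shows a reaction energy that comes to -41.9 kcal/mol between the minima at the two ends of the path, in electronic energy at B3LYP-D3(BJ)/def2-SVP in the gas phase.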